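`C[C:8](CC(F)F)([CH3:2])[N+:4](C)(C)[O-:9]`

Which of the bonds H2-O9, H2-C2 and C8-N4 are made, and which are broken, in `C[C:8](CC(F)F)([CH3:2])[N+:4](C)(C)[O-:9]>>C[C:8](CC(F)F)=[CH2:2].C[N:4](C)[OH:9]`?

The step drawn here, read from left to right, is a Cope elimination.

What is the molecule on the left? It is `C[C:8]([CH3:2])(CC(F)F)[N+:4](C)(C)[O-:9]`, a tertiary amine oxide, neutral as a whole, with a formal positive charge on N4 and a formal negative charge on O9. N4 bears two methyl groups as well as C8 and O9.

What sits at the carbon atoms that react? C8 is a fully substituted carbon: it holds N4, C2, a second methyl group and a 2,2-difluoroethyl chain. C2 is a methyl carbon, and H2 is one of its three hydrogens. Along the chain through C8 and N4, C2 and O9 stand three bonds apart.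

What stands on the right? There are two molecules: the alkene `[CH2:2]=[C:8](C)CC(F)F`, with C2 as its methylene end, and the hydroxylamine `C[N:4](C)[OH:9]`, in which O9 is a hydroxyl oxygen and N4 a neutral nitrogen.

Which bonds differ between the two sides? H2-O9 is the one new bond. H2-C2 is lost, and C8-N4 breaks, which parts the carbon chain from the nitrogen. C2-C8 rises to a double bond. Neither formal charge remains on the right.

In this class one molecule becomes two; the level is B3LYP-D3(BJ)/def2-SVP in the gas phase, for geometries and harmonic frequencies too; the two reaction energies told here are taken between the separate, relaxed molecules of the two sides, as the product side's energy less the reactant side's; free energies are for ideal gases at 298.15 K, each species at 1 atm; the entropy term of a correction is minus that temperature times the change of entropy, so a loss of entropy gives it a plus sign.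

This step's reaction energy is 4.8 kcal/mol in electronic energy and -12.8 kcal/mol in free energy: a correction of -17.6 kcal/mol.

-15.0 kcal/mol is the entropy term by itself: splitting one molecule into two trades vibration for translation and rotation; the remaining -2.6 kcal/mol of the correction comes from zero-point energy and thermal enthalpy.

Taking every class together, over 8,900 computed steps in which one molecule becomes two, none larger than 27 non-hydrogen atoms, the corrections have -15.2 kcal/mol as their median, and four in five of them lie from -17.1 kcal/mol to -13.4 kcal/mol; for a similar step of a class not counted here the rule by the count of molecules says: take 15.2 kcal/mol off its electronic reaction energy; margin 1.9 kcal/mol. The margin is too narrow for some kinds of splitting, though, which take off about 18 kcal/mol.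

Among 86 counted steps of this class the median correction is -17.2 kcal/mol; -18.5 kcal/mol to -16.3 kcal/mol holds four in five; this step's own correction lies inside that range.

The class's rule gives a further step's reaction energy in free energy as its electronic reaction energy less 17.2 kcal/mol, and its margin is 1.3 kcal/mol, and at least four in five of the counted corrections lie that near the median; the margins told here describe the correction's spread, not the reaction energy's accuracy.

For this step the estimate by the count of molecules is -10.4 kcal/mol, the computed value -12.8 kcal/mol: 2.4 kcal/mol away, outside the count's margin of 1.9 kcal/mol.

With the class known, 4.8 kcal/mol less 17.2 kcal/mol comes to -12.4 kcal/mol, which leaves 0.4 kcal/mol to the computed -12.8 kcal/mol, inside the class's margin of 1.3 kcal/mol; on this step the class's rule is the closer of the two.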